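`CN(C)[C:5]([O:3][CH2:9][C:4](F)=[CH2:7])=[S:2]`

On the drawing, C5 carries the dimethylamino group and is bonded to O3 by a single bond and to S2 by a double bond. O3 is joined to the methylene carbon C9. Next to C9 stands C4, which bears the fluorine, and C4 is doubly bonded to the terminal methylene carbon C7. The reaction as drawn is `CN(C)[C:5]([O:3][CH2:9][C:4](F)=[CH2:7])=[S:2]>>CN(C)[C:5](=[O:3])[S:2][CH2:7][C:4](F)=[CH2:9]`.

As drawn, from left to right, this step is a concerted [3,3] rearrangement of an O-allylic thiono compound to the S-allylic thiolo compound.

Reading the two sides against each other, S2-C7 forms and O3-C9 breaks. C5-O3 rises to a double bond and S2-C5 drops to a single bond. C9-C4 rises to a double bond and C4-C7 drops to a single bond. The reacting atoms S2, C5, O3, C9, C4 and C7 make up a ring of six atoms at the transition state, in a chair shape.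

The forecaster reasoned that trading the carbon-sulfur double bond for a stronger carbon-oxygen double bond should make the product much more stable. The forecaster concluded that the transition state should therefore come early. The forecaster expected O3-C9 to lengthen ahead of S2-C7, because the forming carbon-sulfur bond would be long and soft and the breaking carbon-oxygen bond would be short. The path should still run in one stage, with a single transition state. The forecaster also guessed a figure for the barrier from the chair-like ring.

Now to the calculation. The level is B3LYP-D3(BJ)/def2-SVP in the gas phase and the energies are given in electronic energy, unless something else is named; a barrier is counted from the minimum at the reactant end of the path. Also, by bond order is meant the Wiberg bond order in the IAO basis.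

The two bonds to watch are S2-C7 and O3-C9. 24% into the stretch of the path in which the bonds change, the electronic energy at B3LYP-D3(BJ)/def2-SVP in the gas phase stands at 29.4 kcal/mol above the minimum at the reactant end of the path; S2-C7 is 2.63 Å long (bond order 0.19), O3-C9 is 1.75 Å long (0.61).

Where does the transition state lie? The transition state comes at 34% of the stretch of the path in which the bonds change.

How high is the climb to it? The calculation gives a barrier of 36.5 kcal/mol in electronic energy above the minimum at the reactant end of the path at ωB97M-V/def2-TZVP//B3LYP-D3(BJ)/def2-SVP in the gas phase. Beside it stands a barrier of 31.0 kcal/mol in electronic energy above the minimum at the reactant end of the path at B3LYP-D3(BJ)/def2-SVP in the gas phase. The blind forecast of 23.0 kcal/mol for the barrier in electronic energy above the minimum at the reactant end of the path at B3LYP-D3(BJ)/def2-SVP in the gas phase lies 8.0 kcal/mol under the calculated value.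

On the position of the saddle point, the blind forecast that the transition state would be early does not hold: the two forming and breaking bonds have made 41% of their change in bond order at the transition state, on average: by that measure (under 40% early, over 60% late) it is central; where it lies on the way, in per cent of the stretch, is another measure.

Do the two bonds change together or one after the other? The blind forecast that O3-C9 would change before S2-C7 along the path has the numbers leaning for it: they put O3-C9 ahead, though not by enough on every measure for a firm call. Bond by bond, O3-C9 is half changed at 33% of the stretch of the path in which the bonds change; S2-C7 is half changed at 48% of that stretch.

As for the overall course, the blind forecast that the path would run in one stage holds: along the path the bonds change in one stage.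

Look again at S2-C7 and O3-C9. 96% into the stretch of the path in which the bonds change, the electronic energy at B3LYP-D3(BJ)/def2-SVP in the gas phase stands at 7.9 kcal/mol above the minimum at the reactant end of the path; S2-C7 is 2.01 Å long (bond order 0.88), O3-C9 is 2.47 Å long (0.03). At 96% of that stretch the path is not yet at its end: the energy there lies 20.4 kcal/mol above the minimum at the product end of the path. The step has a reaction energy in electronic energy between the minima at the two ends of the path at B3LYP-D3(BJ)/def2-SVP in the gas phase that comes to -12.5 kcal/mol.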